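Which bonds change in `CC(=O)[C:8](C)=[N+:3]=[N-:4].FC(F)(F)[N:5]=[CH2:9]>>CC(=O)[C@@:8]1(C)[N:3]=[N:4][N:5](C(F)(F)F)[CH2:9]1`, and how high is the barrier of this step? As drawn, from left to right, this step is a 1,3-dipolar cycloaddition of a diazo compound to an imine. C8-C9 and N4-N5 have to be made, two new bonds between the two molecules. C8-N3 drops to a single bond, and C9-N5 drops to a single bond. In the diazo compound the atoms C8, N3 and N4 form a chain: N3 carries the positive formal charge, and N4, the terminal atom, carries the negative one. Beside its double bond to N3, C8 bears a methyl group and an acetyl group, joined through its carbonyl carbon. In the imine, C9 is a methylene end and N5 bears a trifluoromethyl group. The product holds a new five-membered ring of C8, N3, N4, N5 and C9, and its drawing has no formal charges. C8 now bears the methyl group, the acetyl group, N3 and C9, and it is drawn as a stereocentre. N5 now bears the trifluoromethyl group, N4 and C9.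

B3LYP-D3(BJ)/def2-SVP, gas phase, for energies, geometries and harmonic frequencies alike; in this class two molecules meet at the saddle point, and both barriers count from the separated molecules. Vibrations keep half a quantum each even at absolute zero: the zero-point energy; its change on the way to the saddle point goes into the barrier. This step's barrier: 9.8 kcal/mol in electronic energy, 11.0 kcal/mol with zero-point energy; the correction is +1.2 kcal/mol. 68 steps counted for the class: a median correction of +1.7 kcal/mol, four in five between +1.3 kcal/mol and +2.1 kcal/mol; this step's correction lies under that range. Add 1.7 kcal/mol to a further step's electronic barrier to estimate its barrier with zero-point energy; of the class's counted steps at least four in five lay within the margin, 0.4 kcal/mol. Checked on this step itself: 11.5 kcal/mol from the rule, 11.0 kcal/mol from the calculation, a distance of 0.5 kcal/mol, outside the margin.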